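Both paths start from the same two molecules, `[CH:4]#[N+:8][NH-:9]` and `CC(C)[C:2]1=[CH:5]CCC1`. The open chain runs from C4 through N8 to N9, with a positive formal charge on N8 and a negative one on N9; C4 carries one hydrogen and is triple-bonded to N8, and N9 carries one hydrogen. The ring has five carbon atoms, with an isopropyl group on C2, a hydrogen on C5, and a double bond between C2 and C5. On either path the chain ends C4 and N9 each bond to one of those two ring carbons, and a new five-membered ring closes onto the old one through C2 and C5. C5-C2 drops to a single bond on either path, and each product is a fused pair of five-membered rings holding a carbon-nitrogen double bond.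

What differs is which chain end goes to which ring carbon. On the isopropyl-bearing carbon at nitrogen path, `[CH:4]#[N+:8][NH-:9].CC(C)[C:2]1=[CH:5]CCC1>>CC(C)[C@@:2]12CCC[C@@H:5]1[CH:4]=[N:8][NH:9]2`, C4-C5 and N9-C2 are the new bonds, and the carbon with the isopropyl group ends up bonded to N9. On the isopropyl-bearing carbon at carbon path, `[CH:4]#[N+:8][NH-:9].CC(C)[C:2]1=[CH:5]CCC1>>CC(C)[C@@:2]12CCC[C@@H:5]1[NH:9][N:8]=[CH:4]2`, C4-C2 and N9-C5 are the new bonds, and that same carbon ends up bonded to C4.

The fork leaves several questions open. How long are the new bonds at each transition state? Where on each path does that transition state stand? How high is each barrier, and do the two barriers stand apart?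

Bond progress needs a yardstick, and bond orders are Wiberg bond orders in the IAO basis, at B3LYP-D3(BJ)/def2-SVP. Take the path that bonds C2 to N9. At its saddle point the reacting atoms form a ring of five atoms, and the optimised structure has lengths of 2.26 Å for C4-C5 and 2.54 Å for N9-C2 at the transition state of the isopropyl-bearing carbon at nitrogen path. C4-C5 has covered 27% of the way to its product bond order, and N9-C2 has covered 18% of the way to its product bond order.

Now the path that bonds C2 to C4. Its reacting atoms also form a ring of five atoms at the saddle point, and the computed structure has lengths of 2.27 Å for C4-C2 and 2.47 Å for N9-C5 at the transition state of the isopropyl-bearing carbon at carbon path. C4-C2 has covered 27% of the way to its product bond order, and N9-C5 has covered 20% of the way to its product bond order.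

Where do these two saddle points stand between the starting molecules and the products? The transition state is early in both paths.

How high, then, is each barrier? What follows is electronic energy at ωB97M-V/def2-TZVP on geometries from B3LYP-D3(BJ)/def2-SVP in the gas phase, with each barrier counted from the separated molecules, wherever nothing else is named. In the calculation, the barrier in electronic energy above the separated molecules at ωB97M-V/def2-TZVP//B3LYP-D3(BJ)/def2-SVP in the gas phase on the isopropyl-bearing carbon at nitrogen path, 7.8 kcal/mol, and that on the isopropyl-bearing carbon at carbon path, 8.8 kcal/mol, are about the same. Side by side, the barrier in electronic energy above the separated molecules at ωB97M-V/def2-TZVP//B3LYP-D3(BJ)/def2-SVP in the gas phase of the isopropyl-bearing carbon at carbon path and that of the isopropyl-bearing carbon at nitrogen path lie 1.0 kcal/mol apart, which counts as about the same. Does either path stand out? The isopropyl-bearing carbon at nitrogen path and the isopropyl-bearing carbon at carbon path lie too close to name a winner.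

The products are different molecules, `CC(C)[C@@]12CCC[C@@H]1C=NN2` and `CC(C)[C@]12C=NN[C@H]1CCC2`. How do they compare, measured from the starting pair? The reaction energy in electronic energy between the separate, relaxed molecules of the two sides at ωB97M-V/def2-TZVP//B3LYP-D3(BJ)/def2-SVP in the gas phase on the isopropyl-bearing carbon at carbon path, -68.1 kcal/mol, is higher than that on the isopropyl-bearing carbon at nitrogen path, -69.5 kcal/mol.

One further pair of barriers belongs to these two saddle points. The barrier in electronic energy above the separated molecules at B3LYP-D3(BJ)/def2-SVP in the gas phase on the isopropyl-bearing carbon at nitrogen path, 4.0 kcal/mol, is lower than that on the isopropyl-bearing carbon at carbon path, 5.5 kcal/mol.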